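Student: What changes between the two sides of this step, `CC(C)/[CH:8]=[CH:1]/[CH2:6][N:7]=[N+:5]=[N-:3]>>CC(C)[C@@H:8]([CH:1]=[CH2:6])[N:3]=[N+:5]=[N-:7]`?

Tutor: Start with the groups at the reacting atoms. In the reactant, the azide group sits on the methylene carbon C6 through N7, and the isopropyl group sits on C8, the other end of the allylic unit. The step drawn here, read from left to right, is a [3,3]-sigmatropic shift of an allylic azide (Winstein rearrangement). The reactant is an open-chain primary allylic azide, and its carbon-carbon double bond is C1-C8. The product is an isomer of it, a secondary allylic azide with the azide group on C8 and a terminal vinyl group made up of C1 and C6. The new bond on the product side is N3-C8, which joins the terminal nitrogen of the reactant's azide to the carbon bearing the isopropyl group. Gone is N7-C6, and N7 is now the terminal nitrogen of the azide. C1-C8 drops to a single bond, and C6-C1 rises to a double bond. The formal negative charge stands on N3 in the reactant and on N7 in the product. C8 is a stereocentre in the product, drawn with a defined configuration.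

Both reaction energies are differences between the reactant and the product, each at its lowest located minimum, product side less reactant side; geometries, harmonic frequencies and energies are all computed at B3LYP-D3(BJ)/def2-SVP in the gas phase; the class is one in which one molecule becomes another. This step's reaction energy is 0.0 kcal/mol in electronic energy and -0.3 kcal/mol with zero-point energy: a correction of -0.3 kcal/mol. Every vibration keeps some energy even at absolute zero, its zero-point energy; as many molecules leave as entered, and what changes is how stiff the vibrations are. Taking every class together, over 14,077 computed steps in which one molecule becomes another, none larger than 26 non-hydrogen atoms, the median of the corrections is 0.0 kcal/mol and four in five fall between -0.9 kcal/mol and +1.8 kcal/mol; without a class to go by, the estimate is the electronic reaction energy itself, give or take 1.8 kcal/mol. -0.5 kcal/mol is the median correction of 108 counted steps of this one class; four in five of them lie from -0.9 kcal/mol to -0.3 kcal/mol; this step lies at the upper end of that range. To estimate the reaction energy with zero-point energy of a further step of this class, take 0.5 kcal/mol off its electronic reaction energy and allow 0.4 kcal/mol, as far as that range reaches from the median; both margins are on the correction between the two kinds of energy, neither on the level's own error. On this step the coarser rule adds nothing: 0.0 kcal/mol against -0.3 kcal/mol computed, 0.3 kcal/mol apart, inside the coarser rule's margin of 1.8 kcal/mol. Worked with the class's median, 0.0 kcal/mol less 0.5 kcal/mol comes to -0.5 kcal/mol, 0.2 kcal/mol from the computed -0.3 kcal/mol, inside the class's margin of 0.4 kcal/mol; on this step the class's rule is the closer of the two.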